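What happens in the step `C1CC1[C:2]#[N+:7][CH2-:3].CN(C)C(=O)[C:1]#[N:4]>>CN(C)C(=O)[C:1]1=[N:4][CH2:3][N:7]=[C:2]1C1CC1`: which bonds change, what does the transition state look like, how high is the barrier, and where does the step end?

Two bonds have to form, C2-C1 and C3-N4, and the drawing has no bond that breaks. C2 carries a three-membered carbon ring, and C1 carries the dimethylamide group. C3 is a methylene end with the formal negative charge, N7 bears the formal positive charge, and N4 is the terminal nitrogen of the cyano group. The step drawn here, read from left to right, is a 1,3-dipolar cycloaddition of a nitrile ylide to a cyano group. Partner A is `[CH2-:3][N+:7]#[C:2]C1CC1`, which bears C2, C3 and N7, and partner B is `CN(C)C(=O)[C:1]#[N:4]`, which bears C1 and N4. C1-N4 is drawn triple in partner B and double in the product, C2-N7 is drawn triple in partner A and double in the product, and the product is drawn with a five-membered ring.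

How far apart do the reacting ends stand at the saddle point, and how far has each bond come? The calculation locates a saddle point with a single imaginary frequency of 173i cm-1 and lengths of 2.22 Å for C2-C1 and 2.66 Å for C3-N4 at the transition state. Charges are IAO charges and bond orders are Wiberg bond orders in the IAO basis, at B3LYP-D3(BJ)/def2-SVP. The two new bonds show a C2-C1 bond order of 0.26 at the transition state and a C3-N4 bond order of 0.15. The two bonds on the computed list of falling order show a C1-N4 bond order of 2.61 and a C3-N7 bond order of 1.57. Overall, the two forming bonds have made 20% of their change in bond order on average, and this is an early transition state. Along the whole route, the path runs in one stage.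

Which partner gives electrons? The frontier orbitals speak first: the gap from the HOMO of partner B to the LUMO of partner A at B3LYP-D3(BJ)/def2-SVP, 7.3 eV, is larger than the gap from the HOMO of partner A to the LUMO of partner B at B3LYP-D3(BJ)/def2-SVP, 3.8 eV. At the saddle point, partner A has given up 0.23 e of charge at the transition state.

What does it cost to bend each partner into shape, and what comes back? Energies now enter: the setting, unless another is named: electronic energy with zero-point energy, ωB97M-V/def2-TZVP//B3LYP-D3(BJ)/def2-SVP, the gas phase, with a barrier measured from the separated molecules. For the bending, the electronic distortion energy of partner A at B3LYP-D3(BJ)/def2-SVP in the gas phase, 7.8 kcal/mol, and that of partner B, 8.6 kcal/mol, are about the same. Against that cost stands an electronic interaction energy of -17.0 kcal/mol between the two distorted partners at the transition state at B3LYP-D3(BJ)/def2-SVP in the gas phase.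

How high is the climb? The calculation gives a barrier of 3.6 kcal/mol in electronic energy with zero-point energy above the separated molecules at ωB97M-V/def2-TZVP//B3LYP-D3(BJ)/def2-SVP in the gas phase.

Where does the step end? Its end point comes with a -62.5 kcal/mol reaction energy in electronic energy with zero-point energy between the separate, relaxed molecules of the two sides at ωB97M-V/def2-TZVP//B3LYP-D3(BJ)/def2-SVP in the gas phase.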